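The question is which bonds change between the labelled atoms in `Br[c:5]1[cH:7][cH:3]o[cH:4]1.CC/[CH:1]=[CH:2]/[N+](=O)[O-]>>CC[C@H:1]1[C@@H:4]2O[C@@H:3]([CH:7]=[C:5]2Br)[C@@H:2]1[N+](=O)[O-]`, and how high the barrier of this step is.

A bromine sits on C5 of the first molecule, next to the reacting carbon C4, and the ring oxygen is bonded to both reacting carbons, C3 and C4, each of which carries one hydrogen. In the second molecule, C2 bears the nitro group and one hydrogen, and C1 bears an ethyl group and one hydrogen; these two groups stand trans across the double bond as drawn.

The step drawn here, read from left to right, is a Diels-Alder reaction.

The furan ring supplies the diene, the four carbons C3, C7, C5 and C4, and the nitroalkene supplies the dienophile, C2 and C1. Two carbon-carbon bonds form: C3-C2 and C4-C1. C3-C7, C5-C4 and C2-C1 each drop to a single bond, and C7-C5 rises to a double bond. At the saddle point the reacting atoms form a ring of six atoms, and the shape is exo. In the product the oxygen bridges C3 and C4 across a new carbocycle, C2 bears the nitro group beside C3, and C1 bears the ethyl group beside C4.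

In this class two molecules meet at the saddle point; its barriers here are measured from the separated molecules, at B3LYP-D3(BJ)/def2-SVP, gas phase, on that level's own geometries and harmonic frequencies. The zero-point energy is the vibrational energy left at absolute zero; the saddle point's share less the starting point's is added to the electronic barrier. For this step the calculation gives 15.0 kcal/mol in electronic energy and 16.3 kcal/mol with zero-point energy: its correction is +1.3 kcal/mol. Counted over 3,922 of the class's steps, the correction has a median of +1.7 kcal/mol; the middle four fifths reach from +1.3 kcal/mol to +2.1 kcal/mol; the step told here lies at the lower end of that range. For a further step of the class: its electronic barrier plus 1.7 kcal/mol, margin 0.4 kcal/mol: enough in at least four of five counted steps. Checked on this step itself: 16.7 kcal/mol from the rule, 16.3 kcal/mol from the calculation, a distance of 0.4 kcal/mol, inside the margin.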